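Student: I see several barriers quoted for this one step, so which of them is the barrier?

Tutor: Begin with the structures as drawn, `COC(=O)[C:4]1=[C:1](c2ccco2)[CH2:8][C:9](=[O:6])[CH2:2]1>>COC(=O)[C:4]([C:1](c1ccco1)=[CH2:8])=[CH2:2].[C-:9]#[O+:6]`. On the left, C9 carries the carbonyl oxygen O6 and stands between two methylene carbons, C8 and C2. C8 is joined to C1, which bears the furan ring. C2 is joined to C4, which bears the ester group. C1 and C4 share the double bond of the ring. That ring has five members.

To reach the right side, C8-C9 and C2-C9 break, while C8-C1 and C4-C2 rise to double bonds, C9-O6 rises to a triple bond and C1-C4 drops to a single bond. C9 and O6 leave as carbon monoxide. As drawn, from left to right, this step is a cheletropic loss of carbon monoxide from a cyclic ketone to a diene.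

How high is the saddle point of this step? And how far does that height move when we change what we count and where we start?

We need a convention before any energy: barriers are counted from the reactant at its lowest located minimum; unless something else is named they are given in electronic energy, in the gas phase, at ωB97M-V/def2-TZVP//B3LYP-D3(BJ)/def2-SVP. On that convention the step has a barrier in electronic energy above the reactant at its lowest located minimum at ωB97M-V/def2-TZVP//B3LYP-D3(BJ)/def2-SVP in the gas phase that comes to 58.5 kcal/mol.

Now walk through the kinds of energy. Next in line is zero-point energy, which gives a barrier in electronic energy with zero-point energy above the reactant at its lowest located minimum at ωB97M-V/def2-TZVP//B3LYP-D3(BJ)/def2-SVP in the gas phase that comes to 55.9 kcal/mol. Seen as a shift, going from electronic energy to electronic energy with zero-point energy at B3LYP-D3(BJ)/def2-SVP in the gas phase lowers the barrier, counted from the reactant at its lowest located minimum, by 2.6 kcal/mol. Enthalpy comes next, with a barrier in enthalpy above the reactant at its lowest located minimum at ωB97M-V/def2-TZVP//B3LYP-D3(BJ)/def2-SVP in the gas phase that comes to 56.4 kcal/mol.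

The free energy of activation is the free energy of the saddle point minus that of the starting minimum, the quantity that rate theory places in the exponent. The harmonic treatment yields a barrier in free energy (harmonic, 1 atm) above the reactant at its lowest located minimum at ωB97M-V/def2-TZVP//B3LYP-D3(BJ)/def2-SVP in the gas phase that comes to 55.5 kcal/mol. Treating the low modes after Grimme yields a barrier in free energy (low modes after Grimme, 1 atm) above the reactant at its lowest located minimum at ωB97M-V/def2-TZVP//B3LYP-D3(BJ)/def2-SVP in the gas phase that comes to 55.7 kcal/mol.

The standard state is the last thing to vary. The harmonic treatment then has a barrier in free energy (harmonic, 1 M) above the reactant at its lowest located minimum at ωB97M-V/def2-TZVP//B3LYP-D3(BJ)/def2-SVP in the gas phase that comes to 55.5 kcal/mol. The Grimme treatment has a barrier in free energy (low modes after Grimme, 1 M) above the reactant at its lowest located minimum at ωB97M-V/def2-TZVP//B3LYP-D3(BJ)/def2-SVP in the gas phase that comes to 55.7 kcal/mol.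

So far every barrier has been counted from the same zero. Where else can a count begin? Starting from the end of the path itself, the step has a barrier in electronic energy above the minimum at the reactant end of the path at ωB97M-V/def2-TZVP//B3LYP-D3(BJ)/def2-SVP in the gas phase that comes to 55.3 kcal/mol.

And where does the step lead? The step has a reaction energy in electronic energy between the minima at the two ends of the path at ωB97M-V/def2-TZVP//B3LYP-D3(BJ)/def2-SVP in the gas phase that comes to 23.7 kcal/mol. It also has a reaction energy in electronic energy between the minima at the two ends of the path at B3LYP-D3(BJ)/def2-SVP in the gas phase that comes to 29.4 kcal/mol.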